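`C1CC1[C@H:8]1[N:3]=[CH:1][CH2:6]1`

A cyclopropyl group sits on C8 of the four-membered ring in `C1CC1[C@H:8]1[N:3]=[CH:1][CH2:6]1>>C1CC1/[CH:8]=[N:3]\[CH:1]=[CH2:6]`. C8 also carries one hydrogen, and it is the one stereocentre of the reactant `[CH:1]1=[N:3][C@H:8](C2CC2)[CH2:6]1`. None of the bonds of the cyclopropyl group stands among those that change, and its three carbons carry no labels. The ring neighbours of C8 are N3 and C6. C6 is a methylene carbon, with two hydrogens and its two ring bonds. C1 carries one hydrogen and is tied to N3 by the one double bond of the ring. N3 has two ring bonds, to C8 and to C1, and bears no hydrogen and no substituent. Apart from the cyclopropyl group, then, the reacting atoms bear hydrogens alone.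

As drawn, from left to right, this step is a four-electron ring opening of a 1-azetine.

The ring runs C8, N3, C1, C6, and C6 is bonded back to C8. The bond between the methylene carbon and the carbon with the cyclopropyl group is the one that goes: C6-C8 breaks. That is the one bond broken, and it opens the ring into the chain of the product `[CH2:6]=[CH:1]/[N:3]=[CH:8]\C1CC1`, in which the same four atoms stand in a row. The other three changes lie along that row. C6-C1 rises to a double bond. N3-C8 rises to a double bond. C1-N3 drops to a single bond. The double bond of the reactant, between C1 and N3, has thus given way to two double bonds, one at each end of the nitrogen-containing chain, with N3 inside it. C6 is now a methylene end, still with its two hydrogens. C1 still has its one hydrogen. C8 has three neighbours in the product, and the stereocentre of the reactant is gone. Every carbon of the chain holds the same count of hydrogens on both sides of the arrow. The cyclopropyl group stands on C8 on both sides of the arrow.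

How far a bond has come means the share that it has made of its change in Wiberg bond order between the path's two ends; energies are electronic, at B3LYP-D3(BJ)/def2-SVP, in the gas phase, counted from the minimum at the reactant end of the path. 35.9 kcal/mol is the barrier, -9.3 kcal/mol the reaction energy. The saddle point in numbers: C6-C8 2.15 Å (bond order 0.55). There the breaking bond has come 46% of its way; in its class, 284 steps computed alike, the median is 46% and eight of ten lie between 44% and 50%: this step lies inside that span. Up to a reaction energy of -6.2 kcal/mol, their median, these steps make up the more downhill half, with saddle points at a median of 45%; the other half at 47%: in this class the bonds have come less far at the saddle points of the more downhill steps; this step is of the more downhill half. Three classes, computed alike and ordered by their median reaction energies, each with that median and, behind it, the median of how far the bonds have come at its saddle points: 222 steps of the kind a diimide reduction of an alkene: -71.4 kcal/mol, 21%; 90 steps of the kind a Wolff rearrangement: -23.2 kcal/mol, 40%; this step's own class, 284 steps: -6.2 kcal/mol, 46%. Within 4 points of the median of this step's class: there lie eight of ten or more of its steps, and so much a next step of the class has to allow for; less far the more downhill that next step is. At the more reliable ωB97M-V/def2-TZVP the median reaction energy for the Wolff rearrangement would be about -33 kcal/mol in place of -23.2 kcal/mol.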